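Question: how high is the barrier for splitting `CN(C)C(=O)[C@H]1CN(C)C1=O` into `C=CC(=O)N(C)C` and `CN=C=O`, and how far does that number differ from level to level?

Answer: the drawn structure `CN(C)C(=O)[C@H:2]1[CH2:9][N:8](C)[C:6]1=O` has a ring of four atoms, C2, C9, N8 and C6. C2 carries the dimethylamide group and one hydrogen. C9 is a methylene group. N8 carries a methyl group, and C6 is a carbonyl carbon with its oxygen outside the ring. C2 is bonded to C6 and C9, and N8 is bonded to C9 and C6.

Two ring bonds have to go: C2-C6 breaks and C9-N8 breaks. C2-C9 rises to a double bond, and the dimethylamide group stays on C2 in `C=CC(=O)N(C)C`. N8-C6 rises to a double bond in `C[N:8]=[C:6]=O`, where N8 keeps its methyl group and C6 keeps its oxygen.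

As drawn, from left to right, this step is a [2+2] cycloreversion of a beta-lactam to an alkene and an isocyanate.

The saddle point and the minima on both sides were optimised at B3LYP-D3(BJ)/def2-SVP, and each other level is a single point on those geometries. Three questions are open. What does each other level do to the barrier? How high is the barrier at each level? What is the reaction energy at each level?

The level is B3LYP-D3(BJ)/def2-SVP in the gas phase and the energies are given in electronic energy, unless something else is named; a barrier is counted from the reactant at its lowest located minimum.

The shifts come level by level, beginning with the level that keeps the basis set of the geometry's own level. Here, set against B3LYP-D3(BJ)/def2-SVP, B3LYP/def2-SVP//B3LYP-D3(BJ)/def2-SVP moves the barrier, counted from the reactant at its lowest located minimum, by 0.4 kcal/mol, which counts as about the same, both in electronic energy in the gas phase. A change of basis set is the next case, and set against B3LYP-D3(BJ)/def2-SVP, B3LYP-D3(BJ)/def2-TZVP//B3LYP-D3(BJ)/def2-SVP lowers the barrier, counted from the reactant at its lowest located minimum, by 5.0 kcal/mol, both in electronic energy in the gas phase. A change to another functional name on the original basis set comes next, and set against B3LYP-D3(BJ)/def2-SVP, PBE0-D3(BJ)/def2-SVP//B3LYP-D3(BJ)/def2-SVP raises the barrier, counted from the reactant at its lowest located minimum, by 7.2 kcal/mol, both in electronic energy in the gas phase.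

Now the barriers themselves, for the step that breaks both ring bonds, beginning from the geometry's own level and keeping the same order. The calculation gives this step a 56.5 kcal/mol barrier in electronic energy above the reactant at its lowest located minimum at B3LYP-D3(BJ)/def2-SVP in the gas phase. Next stands a 56.9 kcal/mol barrier in electronic energy above the reactant at its lowest located minimum at B3LYP/def2-SVP//B3LYP-D3(BJ)/def2-SVP in the gas phase. The change of basis set brings a 51.5 kcal/mol barrier in electronic energy above the reactant at its lowest located minimum at B3LYP-D3(BJ)/def2-TZVP//B3LYP-D3(BJ)/def2-SVP in the gas phase. The remaining level brings a 63.7 kcal/mol barrier in electronic energy above the reactant at its lowest located minimum at PBE0-D3(BJ)/def2-SVP//B3LYP-D3(BJ)/def2-SVP in the gas phase.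

The two sides of the reaction remain, `CN(C)C(=O)[C@H]1CN(C)C1=O` on the left and the pair of products on the right. For this pair of sides the calculation has a 21.6 kcal/mol reaction energy in electronic energy between the separate, relaxed molecules of the two sides at B3LYP-D3(BJ)/def2-SVP in the gas phase. Beside it stands a 15.9 kcal/mol reaction energy in electronic energy between the separate, relaxed molecules of the two sides at B3LYP/def2-SVP//B3LYP-D3(BJ)/def2-SVP in the gas phase. The change of basis set brings a 14.2 kcal/mol reaction energy in electronic energy between the separate, relaxed molecules of the two sides at B3LYP-D3(BJ)/def2-TZVP//B3LYP-D3(BJ)/def2-SVP in the gas phase. The remaining level brings a 30.5 kcal/mol reaction energy in electronic energy between the separate, relaxed molecules of the two sides at PBE0-D3(BJ)/def2-SVP//B3LYP-D3(BJ)/def2-SVP in the gas phase.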